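Groups at the reacting atoms, straight off the drawing: `C[c:4]1[n:1][n:7][cH:9][n:11][n:8]1.COC[C:2](C)=[CH2:3]>>COC[C@:2]1(C)[C@@H:9]2[N:7]=[N:1][C@@:4](C)([N:8]=[N:11]2)[CH2:3]1`. On the azine side, C4 carries a methyl group and C9 carries a hydrogen; these are the two ring carbons, and each sits between two ring nitrogens, C4 between N1 and N8, C9 between N7 and N11. On the alkene side, C3 is a plain methylene end with two hydrogens, while C2 carries a methyl group and a methoxymethyl group, whose ether oxygen stands one carbon away from C2. The step drawn here, read from left to right, is a Diels-Alder reaction of an azine with an alkene.

Now the account, for my own later use. The azine is a six-membered ring of four nitrogens and two carbons, with one methyl group as its sole substituent. The alkene is an open-chain ether with a terminal double bond, and both carbons of that double bond react. Two bonds form: C4-C3 and C9-C2. Nothing breaks in this step. Read the labels with care: the methyl-bearing ring carbon C4 joins the methylene end C3, and the hydrogen-bearing ring carbon C9 joins C2, the alkene carbon with two groups. Inside the azine ring, C4-N1, C4-N8, N7-C9 and N11-C9 each drops to a single bond, while N1-N7 and N8-N11 each rises to a double bond. In the alkene, C3-C2 drops to a single bond.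

The product is bicyclic, and every ring in it is six-membered. C4 and C9 are its bridgeheads, linked by three two-atom bridges: N1 with N7, N8 with N11, and C3 with C2. Reading each reacting carbon in the product: C4 holds its methyl group, N1, N8 and C3; C9 holds its hydrogen, N7, N11 and C2; C2 holds its methyl group, its methoxymethyl group, C3 and C9, which makes four carbons; C3 is a methylene between C4 and C2. The ether oxygen and its side chain appear unchanged on both sides. How far have C4-C3 and C9-C2 come at the saddle point, and where does that stand among steps of this class?

At B3LYP-D3(BJ)/def2-SVP in the gas phase: electronic energies, counted from the complex of the two partners; a bond's progress is the share made of its change in Wiberg bond order between the path's two ends. 16.6 kcal/mol up to the saddle point, -14.1 kcal/mol from end to end of the path. At the saddle point C4-C3 measures 2.09 Å (bond order 0.41) and C9-C2 measures 2.20 Å (bond order 0.33). On the mean the two forming bonds have come 40% of their way at the saddle point; the 210 steps of its class computed alike show a median of 42%, eight of ten between 39% and 44%: this step lies at the lower edge of that span, within a point of its end. These steps split at their median reaction energy, -7.0 kcal/mol: the more downhill half has its saddle points at a median of 41%, the other half at 43%: in this class the bonds have come less far at the saddle points of the more downhill steps; this step is of the more downhill half. Its class beside two others computed alike, in the order of their median reaction energies; each gives that median and the median of how far the bonds have come at the saddle points: 233 steps of the kind a 1,3-dipolar cycloaddition of a diazo compound to an alkyne: -44.0 kcal/mol, 27%; 54 steps of the kind a ring closure of an alpha-diazoimine to a 1,2,3-triazole: -22.4 kcal/mol, 20%; this step's own class, 210 steps: -7.0 kcal/mol, 42%. Within 3 points of the median of this step's class: there lie eight of ten or more of its steps, and so much a next step of the class has to allow for; less far the more downhill that next step is. For steps of this kind the more reliable ωB97M-V/def2-TZVP puts the reaction energy about 6 kcal/mol lower than B3LYP-D3(BJ)/def2-SVP does, which would make it about -20 kcal/mol for this step. At ωB97M-V/def2-TZVP the median reaction energy for this step's class would be about -13 kcal/mol in place of -7.0 kcal/mol.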